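Which alkene does the ring of `O=[C:8]1[CH:9]=[CH:3][C@H:5]1c1cccnc1` open to over the lower barrier, the E-alkene or the Z-alkene?

Read the drawing before anything else. The starting molecule is a cyclobutenone, its four-membered ring built from C8, C9, C3 and C5. C8 carries the carbonyl oxygen. C9 and C3 share the ring double bond and each carries one hydrogen. C5 is the one saturated ring carbon, a stereocentre as drawn, with a hydrogen and a pyridine ring on it. In that pyridine ring the nitrogen stands two bonds away from the carbon attached to C5. No bond of the pyridine ring is drawn as changing, and I can leave it aside while tracking the bonds.

Both paths cut the same ring bond, C8-C5, and one bond breaks with none forming. One path, the E-alkene path, runs `O=[C:8]1[CH:9]=[CH:3][C@H:5]1c1cccnc1>>O=[C:8]=[CH:9]/[CH:3]=[CH:5]/c1cccnc1`. The other, the Z-alkene path, runs `O=[C:8]1[CH:9]=[CH:3][C@H:5]1c1cccnc1>>O=[C:8]=[CH:9]/[CH:3]=[CH:5]\c1cccnc1`.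

Atom by atom, the two drawn products carry the same connections. The ring is gone, and an open chain stands in its place, with a ketene at one end and the pyridine ring at the other. C8 ends as the ketene carbon, bonded to the oxygen and to C9. C8-C9 rises to a double bond. C9-C3 drops to a single bond. C3-C5 rises to a double bond, and the stereocentre at C5 is gone. The two products part at that new double bond: C9 and the pyridine ring lie on opposite sides of it in the E-alkene and on the same side in the Z-alkene.

Three things to settle, then. How far has C8-C5 gone at each transition state? What barrier does each path have from the reactant they share? And where does each product lie in energy against that reactant?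

By bond order is meant the Wiberg bond order in the IAO basis, at B3LYP-D3(BJ)/def2-SVP. C8-C5 stands at 56% of its change in bond order at the E-alkene transition state. Over on the other path, C8-C5 stands at 59% of its change in bond order at the Z-alkene transition state.

Now the energies, with one reactant as the common zero for both paths. The level is ωB97M-V/def2-TZVP//B3LYP-D3(BJ)/def2-SVP in the gas phase, the energies are given in electronic energy and a barrier is counted from the reactant at its lowest located minimum, unless something else is named. Setting the two paths side by side, going from the Z-alkene path to the E-alkene path lowers the barrier in electronic energy above the reactant at its lowest located minimum at ωB97M-V/def2-TZVP//B3LYP-D3(BJ)/def2-SVP in the gas phase by 5.5 kcal/mol, from 28.9 kcal/mol to 23.4 kcal/mol. Back to the fork at the new double bond: the E-alkene path is favoured over the Z-alkene path, of the paths computed.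

What sets the two transition states apart? Start with the breaking bond, path against path: the share of its change in bond order that C8-C5 has made at the Z-alkene transition state, 59%, and that at the E-alkene transition state, 56%, are about the same. And where does each transition state stand along its path? Here, the transition state is central in both paths.

Next, the two ends of each path, reactant against product: the reaction energy in electronic energy between the reactant and the product, each at its lowest located minimum at ωB97M-V/def2-TZVP//B3LYP-D3(BJ)/def2-SVP in the gas phase on the E-alkene path, -6.0 kcal/mol, is lower than that on the Z-alkene path, -4.7 kcal/mol. One more pair of barriers goes into these notes, from the geometry optimisations themselves: the barrier in electronic energy above the reactant at its lowest located minimum at B3LYP-D3(BJ)/def2-SVP in the gas phase on the Z-alkene path, 24.6 kcal/mol, is higher than that on the E-alkene path, 18.7 kcal/mol.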